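What can be read off the drawing before any energy is asked for? The alkene `C/[CH:4]=[CH:10]/SC` carries a methylthio group on C10 and a methyl group on C4. The peracid `C[C:9](=[O:1])[O:2][OH:7]` has a methyl group on C9, the carbonyl oxygen O1, and the chain from O2 to O7 to H7. The products are the epoxide `CS[C@H:10]1[O:7][C@@H:4]1C` and the acid `C[C:9](=[O:2])[OH:1]`. O7 ends up in a three-membered ring. Hence C4-O7 forms and C10-O7 forms, while O7-O2 breaks. The proton changes its place: O7-H7 breaks and H7-O1 forms.

What would somebody say who has only these structures? The forecaster reasoned that both groups on the alkene give electrons, and that sulfur would make the double bond a stronger nucleophile toward the peracid oxygen. It reasoned that the barrier should therefore lie under that of an alkene without such groups. For the reaction energy the forecaster argued that a weak bond between two oxygens and one pi bond would be traded for two ring bonds to oxygen and an ordinary acid. It thought that the small ring would take back a part, and that sulfur would change the balance hardly at all.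

A barrier means nothing until its convention is fixed: barriers are counted from the separated molecules; unless something else is named they are given in electronic energy, in the gas phase, at ωB97M-V/def2-TZVP//B3LYP-D3(BJ)/def2-SVP. Under that convention the saddle point stands at a barrier in electronic energy above the separated molecules at ωB97M-V/def2-TZVP//B3LYP-D3(BJ)/def2-SVP in the gas phase that comes to 20.3 kcal/mol. On this height, the blind forecast of 13.0 kcal/mol for the barrier in electronic energy above the separated molecules at ωB97M-V/def2-TZVP//B3LYP-D3(BJ)/def2-SVP in the gas phase came out 7.3 kcal/mol too low. For the whole step the calculation finds a -50.0 kcal/mol reaction energy in electronic energy between the separate, relaxed molecules of the two sides at ωB97M-V/def2-TZVP//B3LYP-D3(BJ)/def2-SVP in the gas phase. The blind forecast of -57.0 kcal/mol for the reaction energy in electronic energy between the separate, relaxed molecules of the two sides at ωB97M-V/def2-TZVP//B3LYP-D3(BJ)/def2-SVP in the gas phase came out 7.0 kcal/mol too low.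

From where else can one count? The two partners form a complex, and from that zero the same saddle point shows a barrier in electronic energy above the complex of the two partners at ωB97M-V/def2-TZVP//B3LYP-D3(BJ)/def2-SVP in the gas phase that comes to 25.7 kcal/mol. At the level of the geometry itself, counted from the complex of the two partners the barrier in electronic energy at B3LYP-D3(BJ)/def2-SVP in the gas phase is 8.1 kcal/mol higher than counted from the separated molecules. The depth of the complex is no sharp number here: in a double-zeta basis close partners borrow each other's basis functions, and that lowers both the complex and the transition state by a few kcal/mol against the separated molecules.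

What does the choice of level do, with the geometries left untouched? Side by side, with the saddle point and the minima on both sides kept as optimised at B3LYP-D3(BJ)/def2-SVP, the barrier in electronic energy above the separated molecules in the gas phase comes to 7.3 kcal/mol at B3LYP-D3(BJ)/def2-SVP, 11.3 kcal/mol at B3LYP/6-31G(d), 20.9 kcal/mol at M06-2X/6-311+G(d,p), 18.5 kcal/mol at ωB97X-D/def2-SVP and 20.3 kcal/mol at ωB97M-V/def2-TZVP. Taken singly against the geometry's own level, set against B3LYP-D3(BJ)/def2-SVP, B3LYP/6-31G(d)//B3LYP-D3(BJ)/def2-SVP raises the barrier, counted from the separated molecules, by 4.0 kcal/mol, both in electronic energy in the gas phase. Next, set against B3LYP-D3(BJ)/def2-SVP, ωB97X-D/def2-SVP//B3LYP-D3(BJ)/def2-SVP raises the barrier, counted from the separated molecules, by 11.2 kcal/mol, both in electronic energy in the gas phase. Finally, set against B3LYP-D3(BJ)/def2-SVP, M06-2X/6-311+G(d,p)//B3LYP-D3(BJ)/def2-SVP raises the barrier, counted from the separated molecules, by 13.6 kcal/mol, both in electronic energy in the gas phase.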